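`COC(=O)C[C:9]1(CC(=O)OC)[N:4]=[N:1][CH2:3][S:6]1`

C3-N1 and N4-C9 are the two bonds I have to deal with in `COC(=O)C[C:9]1(CC(=O)OC)[N:4]=[N:1][CH2:3][S:6]1>>COC(=O)C[C-:9](CC(=O)OC)[S+:6]=[CH2:3].[N:4]#[N:1]`. Both break, and the drawing makes no new bond between atoms that were apart. I read the left side. The reactant is a five-membered ring holding one sulfur and two nitrogens. C9 is the ring carbon between N4 and S6, and it carries two identical arms, each a methylene and a methyl ester. C3 is the ring methylene between N1 and S6. Now the right side. N1 and N4 leave as a pair, joined by a triple bond where the ring had a double bond. C3-S6 rises to a double bond. C9 stays on S6, with a formal minus charge on C9 and a formal plus on S6. One molecule gives two.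

The step drawn here, read from left to right, is a loss of dinitrogen from a 2,5-dihydro-1,3,4-thiadiazole to a reactive thiocarbonyl ylide, which goes on to a thiirane in the Barton-Kellogg olefination.

I cannot read a barrier off a drawing, so I put my questions down. How high is the saddle point between these two ends? From which point do I count it? What happens to the number when I change the level on the same geometries? And where does the step end up in energy?

I fix the convention now. What follows is electronic energy at ωB97M-V/def2-TZVP on geometries from B3LYP-D3(BJ)/def2-SVP in the gas phase wherever nothing else is named, with each barrier counted from the reactant at its lowest located minimum. With that settled, I commit to a reference value. The step carries a 30.7 kcal/mol barrier above the reactant at its lowest located minimum, in electronic energy at ωB97M-V/def2-TZVP//B3LYP-D3(BJ)/def2-SVP in the gas phase.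

Next, the starting point. One molecule goes in, so the count starts from that one molecule. The path itself begins in a minimum at its reactant end, and I treat that as a starting point of its own. Counting there, I write down a 30.5 kcal/mol barrier above the minimum at the reactant end of the path, in electronic energy at ωB97M-V/def2-TZVP//B3LYP-D3(BJ)/def2-SVP in the gas phase.

Then the level of theory, my third question. I keep the structures and let only the method vary. On the geometries optimised at B3LYP-D3(BJ)/def2-SVP, the saddle point's and those of the minima on both sides, the barrier in electronic energy above the reactant at its lowest located minimum in the gas phase comes to 27.2 kcal/mol at B3LYP-D3(BJ)/def2-SVP, 36.1 kcal/mol at ωB97X-D/def2-SVP, 31.6 kcal/mol at ωB97X-D/def2-TZVP and 30.7 kcal/mol at ωB97M-V/def2-TZVP. Now I set two of these against the geometry's own level, one at a time. In electronic energy in the gas phase, the change from B3LYP-D3(BJ)/def2-SVP to ωB97X-D/def2-SVP//B3LYP-D3(BJ)/def2-SVP raises the barrier, counted from the reactant at its lowest located minimum, by 8.9 kcal/mol. Then the second comparison. In electronic energy in the gas phase, the change from B3LYP-D3(BJ)/def2-SVP to ωB97X-D/def2-TZVP//B3LYP-D3(BJ)/def2-SVP raises the barrier, counted from the reactant at its lowest located minimum, by 4.4 kcal/mol.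

Last question: where the step leads. I compare the two ends of the path. I note a 6.4 kcal/mol reaction energy between the minima at the two ends of the path, in electronic energy at B3LYP-D3(BJ)/def2-SVP in the gas phase. I close on a 3.5 kcal/mol reaction energy between the minima at the two ends of the path, in electronic energy at ωB97M-V/def2-TZVP//B3LYP-D3(BJ)/def2-SVP in the gas phase.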